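A: Start from the ring as drawn, `Cc1oc[n:2][cH:5]1`. It has five members. C5 carries H5 and sits directly beside N2, which bears no hydrogen. On its other side C5 is bonded to the ring carbon that holds the methyl group, and that carbon is bonded to the ring oxygen.

B: And the product?

A: `Cc1[o+]c[nH:2][c-:5]1`. The former H5 now sits on N2. C5 is drawn with a negative formal charge and the oxygen with a positive one. The methyl group and the ring atoms keep their connections.

B: So only two bonds on the list.

A: Yes. C5-H5 breaks and N2-H5 forms, a shift of hydrogen between two neighbouring ring atoms.

B: Where was the saddle point located, and how are the energies counted?

A: For this whole discussion, the level is B3LYP-D3(BJ)/def2-SVP in the gas phase and the energies are given in electronic energy, unless something else is named; a barrier is counted from the minimum at the reactant end of the path. The saddle point and the minima on both sides were optimised there; each further level is a single point on those geometries.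

B: Then my questions. What does leaving out the dispersion term do to the barrier? What does the other functional with the other basis set do to it? And how high is the barrier itself?

A: The shifts come before the heights. Without the dispersion term, in electronic energy in the gas phase, the change from B3LYP-D3(BJ)/def2-SVP to B3LYP/def2-SVP//B3LYP-D3(BJ)/def2-SVP moves the barrier, counted from the minimum at the reactant end of the path, by 0.0 kcal/mol, which counts as about the same.

B: And the third level?

A: There, in electronic energy in the gas phase, the change from B3LYP-D3(BJ)/def2-SVP to ωB97M-V/def2-TZVP//B3LYP-D3(BJ)/def2-SVP moves the barrier, counted from the minimum at the reactant end of the path, by 0.0 kcal/mol, which counts as about the same.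

B: Now the heights, same order of levels.

A: For the transfer of H5, on the geometries optimised at B3LYP-D3(BJ)/def2-SVP, the saddle point's and those of the minima on both sides, the barrier in electronic energy above the minimum at the reactant end of the path in the gas phase comes to 91.0 kcal/mol at B3LYP-D3(BJ)/def2-SVP, 90.9 kcal/mol at B3LYP/def2-SVP and 91.0 kcal/mol at ωB97M-V/def2-TZVP.

B: The product is drawn with separated charges. Where does it lie relative to the reactant?

A: At the geometry's own level the calculation yields a 49.2 kcal/mol reaction energy in electronic energy between the minima at the two ends of the path at B3LYP-D3(BJ)/def2-SVP in the gas phase.

B: Without the dispersion term?

A: That single point comes out as a 49.2 kcal/mol reaction energy in electronic energy between the minima at the two ends of the path at B3LYP/def2-SVP//B3LYP-D3(BJ)/def2-SVP in the gas phase.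

B: And the last one?

A: The third level has a 48.5 kcal/mol reaction energy in electronic energy between the minima at the two ends of the path at ωB97M-V/def2-TZVP//B3LYP-D3(BJ)/def2-SVP in the gas phase.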